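Consider the reactant end of the path, where every bond still stands as drawn on the left-hand side: `C[CH:5]=[N+:9]=[N-:6].C[C:1](Oc1ccccc1)=[CH2:8]>>C[C@H:5]1[N:9]=[N:6][C@:1](C)(Oc2ccccc2)[CH2:8]1`. The step drawn here, read from left to right, is a 1,3-dipolar cycloaddition of a diazo compound to an alkene.

In the diazo compound, C5 carries a methyl group and one hydrogen and is doubly bonded to N9, which is in turn doubly bonded to the terminal N6; as drawn, N9 bears the formal positive charge and N6 the formal negative charge. In the alkene, C1 carries a methyl group and a phenoxy group, attached through its oxygen, and is doubly bonded to the methylene end C8. The phenyl ring lies outside the atoms that react and is drawn alike on both sides of the arrow.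

Reading across the arrow, two new bonds are required: C5-C8 forms and N6-C1 forms. In the drawn product the ring has five atoms: C5, N9, N6, C1 and C8. C5-N9 drops to a single bond, and C8-C1 drops to a single bond. The formal charges on N9 and N6 are absent from the product as drawn. C1 keeps its methyl and phenoxy groups, and C5 keeps its methyl group and its hydrogen.

Two matters stay open at this stage: how high the path climbs and where on it the transition state lies. Any number needs its conventions, and the account here uses these: unless the sentence names something else, read every energy as electronic energy at B3LYP-D3(BJ)/def2-SVP in the gas phase and every barrier as measured from the complex of the two partners. Likewise, charges are IAO charges and bond orders are Wiberg bond orders in the IAO basis.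

The contacts to watch are C5-C8 and N6-C1. Once 1% of the stretch of the path in which the bonds change lies behind, the electronic energy at B3LYP-D3(BJ)/def2-SVP in the gas phase has come to 10.5 kcal/mol above the complex of the two partners; C5-C8 measures 2.67 Å (bond order 0.05), N6-C1 measures 2.64 Å (0.05). The path has a single stage.

How high is the barrier for this step? The calculation finds a barrier that comes to 19.4 kcal/mol above the complex of the two partners, in electronic energy at B3LYP-D3(BJ)/def2-SVP in the gas phase. Beside it stands a barrier that comes to 20.7 kcal/mol above the complex of the two partners, in electronic energy at ωB97M-V/def2-TZVP//B3LYP-D3(BJ)/def2-SVP in the gas phase.

Where along the stretch does the transition state lie? 37% of the stretch of the path in which the bonds change lies before the transition state. And how far have the bond changes come at that structure? Judged by how far the bond changes have come at the transition state, 32% on average (under 40% early, over 60% late), the transition state is early; the per cent of the stretch says where it lies on the way, which is another measure.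

At the transition state the contacts to read are again C5-C8 and N6-C1. Once 37% of the stretch of the path in which the bonds change lies behind, the electronic energy at B3LYP-D3(BJ)/def2-SVP in the gas phase has come to 19.4 kcal/mol above the complex of the two partners; C5-C8 measures 2.22 Å (bond order 0.35), N6-C1 measures 2.31 Å (0.26).

At 37% of that stretch the path is not yet at its end: the energy there lies 45.6 kcal/mol above the minimum at the product end of the path. The step as a whole carries a reaction energy that comes to -26.2 kcal/mol between the minima at the two ends of the path, in electronic energy at B3LYP-D3(BJ)/def2-SVP in the gas phase. This step's reaction energy is better taken from ωB97M-V/def2-TZVP, which on the same geometries gives -35.3 kcal/mol.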